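`[H]/[N:9]=[CH:1]/OC[CH2:6][OH:8]`

Student: How far does the barrier of this double hydrogen transfer depend on the level at which I quote it?

Tutor: Start with the ring in which the bonds change. At the saddle point the reacting atoms form a ring of six atoms: C1, N9, H8, O8, C6 and H6. Now read the reactant, `[H]/[N:9]=[CH:1]/OC[CH2:6][OH:8]`. At one end it carries an imine carbon C1, joined to N9 by a double bond. At the other end it carries a hydroxyl group, O8 with H8, on the carbon C6 that also bears H6. An oxygen and a methylene group link the two ends. The product is `C(O[CH2:1][NH2:9])[CH:6]=[O:8]`.

Two hydrogens cross over. C6-H6 breaks and C1-H6 forms, which carries H6 from carbon to carbon. O8-H8 breaks and N9-H8 forms, which carries H8 from oxygen to nitrogen. In the same step O8-C6 rises to a double bond, giving the aldehyde end, and C1-N9 drops to a single bond, giving the amine end.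

The saddle point and the minima on both sides were optimised at B3LYP-D3(BJ)/def2-SVP in the gas phase. The two other levels are single points on those structures. What does each of them do to the barrier, and how high does the barrier then stand?

One convention comes ahead of any energy: barriers are counted from the minimum at the reactant end of the path; unless something else is named they are given in electronic energy, in the gas phase, at B3LYP-D3(BJ)/def2-SVP.

The shifts come next, one level at a time. For the M06-2X level, the calculation finds that in electronic energy in the gas phase, the change from B3LYP-D3(BJ)/def2-SVP to M06-2X/def2-TZVP//B3LYP-D3(BJ)/def2-SVP raises the barrier, counted from the minimum at the reactant end of the path, by 6.2 kcal/mol. For the ωB97M-V level, in electronic energy in the gas phase, the change from B3LYP-D3(BJ)/def2-SVP to ωB97M-V/def2-TZVP//B3LYP-D3(BJ)/def2-SVP raises the barrier, counted from the minimum at the reactant end of the path, by 4.3 kcal/mol.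

Now the barriers themselves, in the same order of levels: with the saddle point and the minima on both sides kept as optimised at B3LYP-D3(BJ)/def2-SVP, the barrier in electronic energy above the minimum at the reactant end of the path in the gas phase comes to 48.6 kcal/mol at B3LYP-D3(BJ)/def2-SVP, 54.8 kcal/mol at M06-2X/def2-TZVP and 52.9 kcal/mol at ωB97M-V/def2-TZVP.

The reaction energies are a separate matter. The geometry's own level yields a reaction energy in electronic energy between the minima at the two ends of the path at B3LYP-D3(BJ)/def2-SVP in the gas phase that comes to 11.4 kcal/mol. The second level has a reaction energy in electronic energy between the minima at the two ends of the path at M06-2X/def2-TZVP//B3LYP-D3(BJ)/def2-SVP in the gas phase that comes to 11.4 kcal/mol. The third level has a reaction energy in electronic energy between the minima at the two ends of the path at ωB97M-V/def2-TZVP//B3LYP-D3(BJ)/def2-SVP in the gas phase that comes to 10.4 kcal/mol.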